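The forecaster could see the two drawn molecules, the product, the list of bonds that change, and the method that was to be used. It could see no energy, no length and no bond order.

What do the drawings hold? Partner A is `[CH2:1]=[C:9](Br)[CH:4]=[O:6]`, which bears C1, C4, O6 and C9, and partner B is `[CH:8]1=[CH:2]OCC1`, which bears C2 and C8. In partner A a bromine sits on C9, which carries the methylene end C1 by a double bond and the aldehyde carbon C4 by a single bond; C4 is doubly bonded to O6. Partner B is a five-membered ring with one oxygen, and that oxygen is bonded to C2. In the product C1-C2 forms and O6-C8 forms, so a new six-membered ring stands fused to the old five-membered one. The reacting atoms make a ring of six atoms at the transition state, in the exo arrangement.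

How did the forecast run from there? The forecaster reasoned that partner A would act as an electron-poor chain of four atoms. It reasoned that partner B would act as an electron-rich double bond, fed by its ring oxygen. The forecaster mistook C2 for the nucleophilic end, which in this enol ether is C8, and pictured C2 attacking C1. It thought that O6 would close onto C8, the carbon it wrongly judged best able to carry positive character, which is in fact better carried by C2, next to the ring oxygen. From this mistaken polarity the forecaster expected one uneven step, with C1-C2 already short at the saddle point. O6-C8 was expected to be still long there. The barrier was expected to be moderate, counted from a preformed complex. The forecaster judged that the saddle point should be central, since it pictured one bond as formed and the other as only starting.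

How close have the carbon atoms come? In the optimised saddle point there is a C1-C2 distance of 2.03 Å at the transition state. On this carbon-carbon contact, the forecast of 2.05 Å for C1-C2 came out 0.02 Å too long, which counts as a hit.

And the oxygen end? The same structure has an O6-C8 distance of 2.18 Å. The forecast of 2.60 Å for O6-C8 came out 0.42 Å too long.

How high is the climb? A convention is needed for the energies: the level is ωB97M-V/def2-TZVP//B3LYP-D3(BJ)/def2-SVP in the gas phase and the energies are given in electronic energy, unless something else is named; a barrier is counted from the complex of the two partners. The calculation finds a barrier in electronic energy above the separated molecules at B3LYP-D3(BJ)/def2-SVP in the gas phase that comes to 16.5 kcal/mol. Beside it stands a barrier in electronic energy above the complex of the two partners at ωB97M-V/def2-TZVP//B3LYP-D3(BJ)/def2-SVP in the gas phase that comes to 29.3 kcal/mol. As to this height, the blind forecast of 21.0 kcal/mol for the barrier in electronic energy above the complex of the two partners at ωB97M-V/def2-TZVP//B3LYP-D3(BJ)/def2-SVP in the gas phase came out 8.3 kcal/mol too low.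

What is this climb made of? Bending the two molecules into their shapes at the saddle point costs an electronic distortion energy of partner A of 17.7 kcal/mol at B3LYP-D3(BJ)/def2-SVP in the gas phase and an electronic distortion energy of partner B of 11.1 kcal/mol at B3LYP-D3(BJ)/def2-SVP in the gas phase. Set against these stands an electronic interaction energy of -12.2 kcal/mol between the two distorted partners at the transition state at B3LYP-D3(BJ)/def2-SVP in the gas phase.

How far has the bonding changed at the top? For what comes next, by bond order is meant the Wiberg bond order in the IAO basis, by charge the IAO charge, at B3LYP-D3(BJ)/def2-SVP. Of the two new bonds, C1-C2 has covered 46% of the way to its product bond order at the transition state, and O6-C8 has covered 30% of the way to its product bond order. Over both, on average the two forming bonds stand at 38% of their change in bond order. Where the saddle point lies along the way is thereby the remaining question: the blind forecast that the transition state would be central does not hold: the saddle point is early.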